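`C[CH:4](C)[O:9][CH:8](CN)[OH:1]`

Four atoms make up the ring in which the bonds change at the saddle point: O1, C8, O9 and C4. In the reactant `C[CH:4](C)[O:9][CH:8](CN)[OH:1]`, C8 carries the hydroxyl oxygen O1, the ether oxygen O9 and an aminomethyl group, and O9 links C8 to the isopropyl carbon C4. The products are `NC[CH:8]=[O:9]` and `C[CH:4](C)[OH:1]`. Reading the labels across the arrow shows what has to happen. O1 ends up on the isopropyl carbon, so C4-O1 forms. The ether link C4-O9 breaks, and O1-C8 breaks as the hydroxyl group leaves the carbon that held it. O9 stays with C8, and C8-O9 rises to a double bond, which gives the aldehyde. The hydroxyl group thus changes places as a whole, from C8 to C4, while the oxygen that C4 gives up becomes the carbonyl oxygen. One bond forms and two bonds break in the same step.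

The saddle point and the minima on both sides of it were optimised at B3LYP-D3(BJ)/def2-SVP in the gas phase; every other level enters as a single point on those geometries. How high is the barrier of this exchange, and how does the number differ from one level to another? As a convention, energies are given in electronic energy at B3LYP-D3(BJ)/def2-SVP in the gas phase, unless something else is named, and a barrier is counted from the minimum at the reactant end of the path. With that settled, the barrier in electronic energy above the minimum at the reactant end of the path in the gas phase, always with the saddle point and the minima on both sides as optimised at B3LYP-D3(BJ)/def2-SVP, comes to 72.6 kcal/mol at B3LYP-D3(BJ)/def2-SVP, 81.6 kcal/mol at M06-2X/def2-TZVP and 76.2 kcal/mol at ωB97M-V/def2-TZVP.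

What does the exchange cost or return between its two ends? At the level of the geometries the calculation finds a 2.3 kcal/mol reaction energy in electronic energy between the minima at the two ends of the path at B3LYP-D3(BJ)/def2-SVP in the gas phase. The single points on the same minima yield a 7.4 kcal/mol reaction energy in electronic energy between the minima at the two ends of the path at M06-2X/def2-TZVP//B3LYP-D3(BJ)/def2-SVP in the gas phase. The third level in the series has a 5.1 kcal/mol reaction energy in electronic energy between the minima at the two ends of the path at ωB97M-V/def2-TZVP//B3LYP-D3(BJ)/def2-SVP in the gas phase.

The shifts of the barrier against the geometry's own level remain, taken in the same order of levels. For this saddle point, going from B3LYP-D3(BJ)/def2-SVP to M06-2X/def2-TZVP//B3LYP-D3(BJ)/def2-SVP, in electronic energy in the gas phase, raises the barrier, counted from the minimum at the reactant end of the path, by 9.0 kcal/mol. Likewise, going from B3LYP-D3(BJ)/def2-SVP to ωB97M-V/def2-TZVP//B3LYP-D3(BJ)/def2-SVP, in electronic energy in the gas phase, raises the barrier, counted from the minimum at the reactant end of the path, by 3.6 kcal/mol.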